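Bonds to deal with in `C[C@]1([N+](=O)[O-])C[C@:8]2(C)[N:4]=[N:3][C@H:2]1[N:1]=[N:6]2>>C[C@]1([N+](=O)[O-])C[C:8](C)=[N:4][N:3]=[CH:2]1.[N:1]#[N:6]`: C8-N6 and N1-C2 both break, and no atoms end up joined that weren't joined already. The step drawn here, read from left to right, is a retro-Diels-Alder loss of dinitrogen from the bicyclic adduct of an azine and an alkene. The reactant is a bicycle with eight ring atoms: two bridgehead carbons linked by three bridges of two atoms each. C8 and C2 are those bridgeheads. N1 and N6 make one bridge, double-bonded to each other; N4 and N3 make the second, also double-bonded. The third runs from C8 through a methylene to a ring carbon bearing a methyl and a nitro group, and that carbon is bonded to C2. Beyond its ring bonds, C8 carries a methyl group and C2 a single hydrogen. Both C8 and C2 are drawn as stereocentres. On the product side N1 and N6 leave as dinitrogen, with N6-N1 rising to a triple bond. The other product is a monocycle, a six-membered ring with two adjacent nitrogens and four carbons. In it C8-N4 rises to a double bond, C2-N3 rises to a double bond, and N3-N4 drops to a single bond; neither C8 nor C2 carries a stereo mark any more. Electronic energies in the gas phase are used throughout; by reaction energy is meant the difference between the separate, relaxed molecules of the two sides; one set of geometries, optimised at B3LYP-D3(BJ)/def2-SVP, serves both levels. For this step the calculation gives a reaction energy of -34.3 kcal/mol at B3LYP-D3(BJ)/def2-SVP and of -39.6 kcal/mol at B3LYP-D3(BJ)/def2-TZVP: a shift of -5.3 kcal/mol. For this class (538 counted steps), shifts run from -6.4 kcal/mol to -5.3 kcal/mol in eight cases of ten, with a median of -5.9 kcal/mol; among those counted, this step lies at the upper end of that span. With a further step of this class in hand, the class's rule gives its reaction energy at B3LYP-D3(BJ)/def2-TZVP as the one at B3LYP-D3(BJ)/def2-SVP less 5.9 kcal/mol; the margin is 0.6 kcal/mol, as far as that span reaches from the median; such a margin covers the move from one level to the other and says nothing of the error left at the second. This step by the rule: -34.3 kcal/mol less 5.9 kcal/mol comes to -40.2 kcal/mol; the calculation at B3LYP-D3(BJ)/def2-TZVP has -39.6 kcal/mol; 0.6 kcal/mol apart, inside the margin.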